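`CC(C)(C)[S-:7].[CH3:4][Br:9]`

Let us put the two bonds on the board. S7-C4 forms, and C4-Br9 breaks. That is the whole list of what has to happen, and the labelled reaction is `CC(C)(C)[S-:7].[CH3:4][Br:9]>>CC(C)(C)[S:7][CH3:4].[Br-:9]`.

Now the structures as drawn. In `CC(C)(C)[S-:7]` the sulfur S7 carries the formal negative charge and is bonded to one carbon, the quaternary carbon that holds three methyl groups. In `[CH3:4][Br:9]` the carbon C4 holds three hydrogens and the bromine Br9, nothing else. On the product side we have the thioether `CC(C)(C)[S:7][CH3:4]`, where S7 is bonded to two carbons, and free bromide, `[Br-:9]`, which now carries the negative charge. So the charge moves from sulfur to bromine, and C4 exchanges one partner for another.

What do we want to know? How high is the barrier? Where on the path does the transition state lie? Does anything sit between the two ends, or does the path run through in one go? And where do S7, C4 and Br9 stand at either end of the stretch in which the bonds change?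

We need our conventions on the board: the charges are IAO charges and the bond orders are of Wiberg's kind, in the IAO basis. For the energies, the level is B3LYP-D3(BJ)/ma-def2-SVP (with p functions on hydrogen) in a conductor-like polarizable continuum model of acetonitrile and the energies are given in electronic energy, unless something else is named; a barrier is counted from the complex of the two partners; the geometries were optimised in that medium too.

We start at the reactant end and look at the two distances around C4, the one to sulfur and the one to bromine. In the calculation, 4% into the stretch of the path in which the bonds change, the electronic energy at B3LYP-D3(BJ)/ma-def2-SVP (with p functions on hydrogen) in a conductor-like polarizable continuum model of acetonitrile stands at 1.8 kcal/mol above the complex of the two partners; S7-C4 is 3.18 Å long (bond order 0.06), C4-Br9 is 1.99 Å long (0.93).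

Next we ask about the shape of what lies between here and the products. On that, the path runs in one stage. There is one saddle point to find, then, and we want its place. The computed path says that the transition state comes at 44% of the stretch of the path in which the bonds change, and judged by how far the bond changes have come, the transition state is early.

What do the two bonds do around there? For each one we can ask where its own change reaches the midpoint. For the sulfur side, S7-C4 reaches half of its change at 56% of the stretch of the path in which the bonds change. For the bromine side, C4-Br9 reaches half of its change at 52% of that stretch.

Now the height. At the saddle point the path shows a barrier of 5.4 kcal/mol in electronic energy above the complex of the two partners at B3LYP-D3(BJ)/ma-def2-SVP (with p functions on hydrogen) in a conductor-like polarizable continuum model of acetonitrile. On the same geometries, a second functional yields a barrier of 9.9 kcal/mol in electronic energy above the complex of the two partners at ωB97M-V/def2-TZVP//B3LYP-D3(BJ)/ma-def2-SVP (with p functions on hydrogen) in a conductor-like polarizable continuum model of acetonitrile.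

What remains is the product end. We look again at the same two distances around C4, and at where the energy stands once the thioether and the bromide are there. The optimised path has it that 99% into the stretch of the path in which the bonds change, the electronic energy at B3LYP-D3(BJ)/ma-def2-SVP (with p functions on hydrogen) in a conductor-like polarizable continuum model of acetonitrile stands at 27.6 kcal/mol below the complex of the two partners; S7-C4 is 1.99 Å long (bond order 0.96), C4-Br9 is 2.95 Å long (0.04).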